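Start at the reactant end of the path, where no bond has begun to change, and write the whole step down: `CC(C)C[C@@H:5]([C:8]#[CH:2])[O:3][CH:4]=[CH2:1]>>CC(C)C[CH:5]=[C:8]=[CH:2][CH2:1][CH:4]=[O:3]`. The step drawn here, read from left to right, is a propargyl Claisen-type [3,3]-sigmatropic rearrangement to an allene.

Reactant: `[CH:2]#[C:8][C@H:5](CC(C)C)[O:3][CH:4]=[CH2:1]` is a propargyl vinyl ether, with one oxygen, O3, linking two carbon pieces. On one side of O3 stands the vinyl group: C4, carrying one hydrogen, double-bonded to C1, a methylene end. On the other side stands C5, the stereocentre of the molecule. C5 carries one hydrogen, the isobutyl group and the ethynyl group. In that ethynyl group the inner carbon is C8, which bears no hydrogen, and the outer carbon is C2, which bears one. Apart from hydrogen, the isobutyl group is the only thing attached to the chain C1, C4, O3, C5, C8, C2, and it stands on C5.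

Now the changes, read off the drawing. One bond forms: C1-C2, joining the methylene end of the vinyl group to the alkyne terminus. One bond breaks: O3-C5, the link between the ether oxygen and the stereocentre. The other four bonds of the chain change order. C4-O3 rises to a double bond, so C4 and O3 end up as the aldehyde group. C1-C4 drops to a single bond, and C1 is now the link between the aldehyde carbon and C2. C5-C8 rises to a double bond. C8-C2, a triple bond in the reactant, is a double bond in the product.

Product: `CC(C)C[CH:5]=[C:8]=[CH:2][CH2:1][CH:4]=[O:3]` is an aldehyde that carries an allene. C5, C8 and C2 make up the allene, with C8 at its centre, the isobutyl group and one hydrogen on C5, and one hydrogen and C1 on C2. C5 is now an allene end, with no stereo mark in the drawn product. At the saddle point the reacting atoms form a ring of six atoms: C1, C2, C8, C5, O3 and C4, in that order round the ring.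

A bond's progress is the share made of its change in Wiberg bond order from end to end of the path; the energies, electronic, in the gas phase, at B3LYP-D3(BJ)/def2-SVP, count from the minimum at the reactant end of the path. 24.1 kcal/mol is the barrier, -25.8 kcal/mol the reaction energy. The saddle point in numbers: C1-C2 2.25 Å (bond order 0.30) and O3-C5 1.81 Å (bond order 0.51). On the mean the two forming and breaking bonds have come 38% of their way at the saddle point; the 120 steps of its class computed alike show a median of 38%, eight of ten between 32% and 41%: this step lies inside that span. These steps split at their median reaction energy, -24.9 kcal/mol: the more downhill half has its saddle points at a median of 37%, the other half at 40%: in this class the bonds have come less far at the saddle points of the more downhill steps; this step is of the more downhill half. Beside two other classes computed alike, from the most downhill on, each with its median reaction energy and the median of how far the bonds have come at its saddle points: 405 steps of the kind a 1,3-dipolar cycloaddition of a sulfine (a thiocarbonyl oxide) to an alkyne: -57.5 kcal/mol, 30%; this step's own class, 120 steps: -24.9 kcal/mol, 38%; 409 steps of the kind a retro-hetero-Diels-Alder loss of carbon dioxide from a 3,6-dihydro-2-pyranone to a diene: -0.4 kcal/mol, 53%. Within 6 points of the median of this step's class: there lie eight of ten or more of its steps, and so much a next step of the class has to allow for; less far the more downhill that next step is. At the more reliable ωB97M-V/def2-TZVP the median reaction energy for the 1,3-dipolar cycloaddition of a sulfine to an alkyne would be about -50 kcal/mol in place of -57.5 kcal/mol.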